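`CC(C)/[CH:7]=[S+:5]/[O-:9].O=C(C(F)(F)F)[CH:2]=[CH2:6]>>CC(C)[C@H:7]1[S:5][O:9][C@@H:2](C(=O)C(F)(F)F)[CH2:6]1`

`CC(C)/[CH:7]=[S+:5]/[O-:9].C[CH:2]=[CH2:6]>>CC(C)[C@H:7]1[S:5][O:9][C@@H:2](C)[CH2:6]1`

As drawn, from left to right, either reaction is a 1,3-dipolar cycloaddition of a sulfine (a thiocarbonyl oxide) to an alkene.

The single change between the two structures is the group on C2 of the alkene: a trifluoroacetyl group in the trifluoroacetyl member, a methyl group in the methyl member. That group sits directly on a reacting atom, and C2 takes on a new bond in the cycloaddition. In the trifluoroacetyl member, the carbonyl carbon of the group is bonded to C2 and carries a trifluoromethyl group, which makes the alkene a vinyl ketone. In the methyl member, the alkene is propene. The other alkene carbon, C6, is a methylene end in both members.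

The dipole in both members is a sulfine with an isopropyl group and one hydrogen on C7, a formal positive charge on S5 and a formal negative charge on O9. Two bonds form in each member: C7-C6 joins the carbon end of the dipole to the methylene end of the alkene, and O9-C2 joins the oxygen end to the substituted alkene carbon. C7-S5 drops to a single bond, and C6-C2 drops to a single bond. The drawing shows no bond breaking outright. Each product is a saturated five-membered ring of C7, S5, O9, C2 and C6, with the isopropyl group on C7 and the member's own group on C2.

Which barrier is the lower is said only for gaps over 1.0 kcal/mol; the energies in both media rest on the geometries optimised in the gas phase; every barrier below is an electronic energy at B3LYP-D3(BJ)/def2-SVP; both members' barriers are counted from the separated molecules. Each member's transition state is the endo one; the exo paths are not compared here.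

The trifluoroacetyl member comes to a barrier of 5.3 kcal/mol in the gas phase, the methyl member to one of 8.2 kcal/mol; the trifluoroacetyl member's is the lower by 2.9 kcal/mol.

In a conductor-like polarizable continuum model of toluene one finds a barrier of 5.7 kcal/mol for the trifluoroacetyl member and of 9.0 kcal/mol for the methyl member: the trifluoroacetyl member has the lower barrier, by 3.3 kcal/mol.

With the change of medium the trifluoroacetyl member's barrier moves by +0.4 kcal/mol and the methyl member's by +0.8 kcal/mol; the gap between the two, counted as the methyl member's barrier less the trifluoroacetyl member's, changes from +2.9 kcal/mol to +3.3 kcal/mol, by 0.4 kcal/mol.

Taking the counted pairs of the class together, 436 pairs of 356 reactions, a single barrier moves by a median of 1.2 kcal/mol, the gap of a pair by a median of 0.3 kcal/mol, signs left aside; eight of ten gaps stay within 0.6 kcal/mol; where the gap is called in the gas phase, in 297 pairs, the order holds in the conductor-like model of toluene in 272, turns in none and is too close to call in 25; this pair is among those counted.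

Turning to a further pair of the class, the gap in the gas phase carries over to the conductor-like model of toluene as it is, within 0.6 kcal/mol in eight cases of ten; against a gap's 0.3 kcal/mol, a barrier's own median move is 1.2 kcal/mol: twice as much or more; what is counted is what the change of medium does to a pair's gap, not the error of the continuum model.

For this pair the gap's move is 0.4 kcal/mol: within the 0.6 kcal/mol that covers eight cases of ten; the order of the two holds, with the trifluoroacetyl member the lower in the gas phase as in the conductor-like model of toluene.

How often such an estimate holds was counted on some computed cases of the class; for further cases it may hold less often.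

Oxidised sulfur needs a larger basis than def2-SVP. Outside that comparison, on the same geometries, the more reliable ωB97M-V/def2-TZVP gives gas-phase barriers of 18.3 kcal/mol for the trifluoroacetyl member and 18.6 kcal/mol for the methyl member. By those values the two barriers are too close to rank. In toluene, by the same solvent shifts as above, they become 18.7 kcal/mol for the trifluoroacetyl member and 19.4 kcal/mol for the methyl member, so there the two barriers are too close to rank.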